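`C[C@:1]1(c2ccccc2F)[CH2:6][CH:9]=[N:2]1>>C/[C:1](c1ccccc1F)=[N:2]/[CH:9]=[CH2:6]`

`Cc1ccc([C@@:1]2(C)[CH2:6][CH:9]=[N:2]2)cc1>>Cc1ccc(/[C:1](C)=[N:2]\[CH:9]=[CH2:6])cc1`

The pair shown is made of two reactions of a single class: from left to right as drawn, a four-electron ring opening of a 1-azetine each time.

One swap separates the two: the group on C1 is a 2-fluorophenyl ring in the 2-fluorophenyl member and a 4-methylphenyl ring in the 4-methylphenyl member. Left-hand side, in each member: a four-membered ring of C1, C6, C9 and N2, with a methyl group and the varied group on C1, a methylene at C6, and a double bond between C9 and N2. Right-hand side, in each member: an open chain running C1, N2, C9, C6, with a terminal methylene at C6. The bond changes are the same for both members. C6-C1 breaks, so the ring is gone. N2-C1 rises to a double bond, C6-C9 rises to a double bond, and C9-N2 drops to a single bond. Now the varied group. On both sides it is bonded directly to C1, an atom whose bonds change. In the 2-fluorophenyl member the fluorine stands on the ring carbon next to the one bonded to C1. In the 4-methylphenyl member the ring's methyl stands on the carbon opposite that one. Both substituents are further off from the reacting atoms.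

In the solvent model no structure is relaxed again: reactants and products stand as optimised in the gas phase; a difference of 1.0 kcal/mol or less is too close to call; above that, the lower reaction energy is the more negative or less positive one; the four reaction energies are electronic energies, computed at B3LYP-D3(BJ)/def2-SVP; for both members the reaction energy is taken between the reactant and the product, each at its lowest located minimum, right-hand side less left-hand side.

For the reaction energy in the gas phase the calculation returns -8.6 kcal/mol for the 2-fluorophenyl member and -10.2 kcal/mol for the 4-methylphenyl member; the 4-methylphenyl member's reaction energy is the lower of the two, by 1.6 kcal/mol.

The 2-fluorophenyl member has a reaction energy of -8.6 kcal/mol in a conductor-like polarizable continuum model of toluene, the 4-methylphenyl member one of -10.1 kcal/mol; the 4-methylphenyl member's reaction energy is the lower of the two, by 1.5 kcal/mol.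

The 4-methylphenyl member's reaction energy less the 2-fluorophenyl member's equals the energy of an exchange on paper, in which the 4-methylphenyl member's reaction runs forwards and the 2-fluorophenyl member's backwards.

The 2-fluorophenyl member's reaction energy shifts by 0.0 kcal/mol between the gas phase and the conductor-like model of toluene; the 4-methylphenyl member's shifts by +0.1 kcal/mol; the difference reads -1.6 kcal/mol in the gas phase and -1.5 kcal/mol in the conductor-like model of toluene and so changes by 0.1 kcal/mol.

The count for this class covers 313 pairs built from 264 reactions: the median shift of a reaction energy is 0.5 kcal/mol in size, the median change of a difference 0.2 kcal/mol; eight in ten differences change by 0.5 kcal/mol or less; of 232 pairs with a lower member in the gas phase, that member is still the lower in the conductor-like model of toluene in 225, the other one in none, and the call is too close in 7; this pair is part of that count.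

For one more pair from the class, no correction is applied: the difference in the gas phase is taken over in the conductor-like model of toluene, and eight times out of ten that misses by 0.5 kcal/mol or less; in 225 of the 232 ranked pairs the lower member stays the same; for a single reaction energy the median shift is 0.5 kcal/mol, two times the difference's 0.2 kcal/mol or more; the counts compare one setting with the other and give no verdict on the continuum model.

In this pair the difference changes by 0.1 kcal/mol, within the rule's 0.5 kcal/mol; the 4-methylphenyl member stays the lower member, in the gas phase and in the conductor-like model of toluene.

How often such an estimate holds was counted on some computed cases of the class; for further cases it may hold less often.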